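In `COc1ccc([C:6]2=[C:3](C)[CH2:5][S:2](=O)(=O)[CH2:9]2)cc1>>COc1ccc([C:6]([C:3](C)=[CH2:5])=[CH2:9])cc1.O=[S:2]=O` two bonds have to break, C5-S2 and C9-S2, and no bond forms between atoms that were apart in the reactant. Three bonds change their order as drawn. C5-C3 rises to a double bond. C6-C9 rises to a double bond. C3-C6 drops to a single bond. The reactant `COc1ccc([C:6]2=[C:3](C)[CH2:5][S:2](=O)(=O)[CH2:9]2)cc1` has a five-membered ring made of S2, the two methylene carbons C5 and C9, and the two alkene carbons C3 and C6. S2 carries two oxygen atoms, C3 carries a methyl group, and C6 carries a para-methoxyphenyl group. C5 is bonded to the methyl-bearing carbon and C9 to the aryl-bearing carbon, so the two bonds to sulfur are different bonds. Tracing the electrons through the drawn structures takes three pairs. The pair of C5-S2 ends up between C5 and C3, the pair of the ring double bond ends up between C6 and C9, and the pair of C9-S2 ends up on S2 as a lone pair. Removing S2 with its two oxygen atoms leaves the four carbons as an open chain, C5, C3, C6, C9, with a double bond at each end and a single bond in the middle. That chain is the diene `[CH2:5]=[C:3](C)[C:6](=[CH2:9])c1ccc(OC)cc1`, and the sulfur atom leaves as sulfur dioxide, `O=[S:2]=O`. The two sulfur-oxygen double bonds are drawn on both sides of the arrow and take no part in the bookkeeping. The methyl group, the aryl ring with its methoxy group and all the carbon-hydrogen bonds are the same on both sides. One molecule becomes two. How high is the saddle point between the reactant and these products? No structure was relaxed in a solvent: each number there rests on single points at the gas-phase geometries and is set against the gas phase; energies are electronic, at B3LYP-D3(BJ)/def2-SVP, the barrier counted from the minimum at the reactant end of the path; 0.5 kcal/mol or less counts as about the same. The calculation finds a barrier of 20.7 kcal/mol in the gas phase. The conductor-like model raises the barrier by 1.6 kcal/mol in acetonitrile and raises it by 1.0 kcal/mol in toluene. SMD raises the barrier by 2.0 kcal/mol in acetonitrile and raises it by 1.3 kcal/mol in toluene. Which of the two continuum models is used, the conductor-like one or SMD, moves the barrier by no more than 0.5 kcal/mol for either solvent. The charges are IAO charges. The labelled atoms are, as drawn, the ring atoms C3, C5, C6, C9 and S2: C5-S2 and C9-S2 break, C5-C3 and C6-C9 rise to double bonds, and C3-C6 drops to a single bond. Signs aside, the labelled atoms bear 0.63 e less charge at the transition state than at the reactant end of the path. In every 100 steps computed alike whose labelled atoms bear over 0.10 e less charge, signs aside, at the transition state, acetonitrile in the conductor-like model lowers the barrier in 31, raises it in 31 and leaves it about the same in 38: this step belongs to the 31 with the higher barrier; in SMD acetonitrile raises this step's barrier. B3LYP-D3(BJ)/def2-SVP puts this step's gas-phase barrier too low: on the same geometries ωB97M-V/def2-TZVP gives 35.4 kcal/mol.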